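Start with what the drawing shows. `O=[S:5]1(=O)[CH2:8][CH:4]=[C:9](c2ccccc2F)[CH2:3]1` is a five-membered ring in which the sulfur S5 carries two oxygens and is tied to two methylene groups, C8 and C3. Across the ring from sulfur lies the double bond between C4 and C9. C4 bears only a hydrogen, while C9 carries the fluorophenyl group, with the fluorine next to the point of attachment. The two sides of the ring are therefore unlike: C3 sits beside the aryl-bearing carbon, C8 beside the plain one.

To reach `O=[S:5]=O` and `[CH2:8]=[CH:4][C:9](=[CH2:3])c1ccccc1F`, C8-S5 breaks and C3-S5 breaks. C8-C4 rises to a double bond, C9-C3 rises to a double bond, and C4-C9 drops to a single bond. Sulfur dioxide leaves and an open diene with the aryl group on an inner carbon remains.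

The saddle point and the minima on both sides were optimised at B3LYP-D3(BJ)/def2-SVP; every other level is a single point on those geometries. How high is the barrier for this step, and how much does the answer depend on the level that is asked? A word on the conventions comes before any energy: barriers are counted from the reactant at its lowest located minimum; unless something else is named they are given in electronic energy, in the gas phase, at B3LYP-D3(BJ)/def2-SVP.

The shifts come before the barriers themselves, one level after another. For the same small basis set with another functional, in electronic energy in the gas phase, the change from B3LYP-D3(BJ)/def2-SVP to PBE0-D3(BJ)/def2-SVP//B3LYP-D3(BJ)/def2-SVP raises the barrier, counted from the reactant at its lowest located minimum, by 7.5 kcal/mol. With the triple-zeta basis set under that name, in electronic energy in the gas phase, the change from B3LYP-D3(BJ)/def2-SVP to PBE0-D3(BJ)/def2-TZVP//B3LYP-D3(BJ)/def2-SVP raises the barrier, counted from the reactant at its lowest located minimum, by 12.5 kcal/mol. Next in the row, in electronic energy in the gas phase, the change from B3LYP-D3(BJ)/def2-SVP to M06-2X/6-31G(d)//B3LYP-D3(BJ)/def2-SVP raises the barrier, counted from the reactant at its lowest located minimum, by 10.1 kcal/mol. For the remaining level, in electronic energy in the gas phase, the change from B3LYP-D3(BJ)/def2-SVP to ωB97M-V/def2-TZVP//B3LYP-D3(BJ)/def2-SVP raises the barrier, counted from the reactant at its lowest located minimum, by 13.2 kcal/mol.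

Now the barriers in the same order. The starting value is a barrier of 20.3 kcal/mol in electronic energy above the reactant at its lowest located minimum at B3LYP-D3(BJ)/def2-SVP in the gas phase. The single points then give a barrier of 27.8 kcal/mol in electronic energy above the reactant at its lowest located minimum at PBE0-D3(BJ)/def2-SVP//B3LYP-D3(BJ)/def2-SVP in the gas phase. After it stands a barrier of 32.8 kcal/mol in electronic energy above the reactant at its lowest located minimum at PBE0-D3(BJ)/def2-TZVP//B3LYP-D3(BJ)/def2-SVP in the gas phase. The calculation finds a barrier of 30.4 kcal/mol in electronic energy above the reactant at its lowest located minimum at M06-2X/6-31G(d)//B3LYP-D3(BJ)/def2-SVP in the gas phase. The row closes with a barrier of 33.5 kcal/mol in electronic energy above the reactant at its lowest located minimum at ωB97M-V/def2-TZVP//B3LYP-D3(BJ)/def2-SVP in the gas phase.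

What does it cost to have the two products apart? At the geometry's own level the answer is a 9.9 kcal/mol reaction energy in electronic energy between the separate, relaxed molecules of the two sides at B3LYP-D3(BJ)/def2-SVP in the gas phase. Then come a 21.5 kcal/mol reaction energy in electronic energy between the separate, relaxed molecules of the two sides at PBE0-D3(BJ)/def2-SVP//B3LYP-D3(BJ)/def2-SVP in the gas phase and a 27.2 kcal/mol reaction energy in electronic energy between the separate, relaxed molecules of the two sides at PBE0-D3(BJ)/def2-TZVP//B3LYP-D3(BJ)/def2-SVP in the gas phase. The other two single points yield an 18.0 kcal/mol reaction energy in electronic energy between the separate, relaxed molecules of the two sides at M06-2X/6-31G(d)//B3LYP-D3(BJ)/def2-SVP in the gas phase and an 18.3 kcal/mol reaction energy in electronic energy between the separate, relaxed molecules of the two sides at ωB97M-V/def2-TZVP//B3LYP-D3(BJ)/def2-SVP in the gas phase.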